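Which bonds have to change in `Clc1cc(Cl)c[n:7]c1.CC(C)[C:3](=[O:6])[O:4][OH:8]>>Clc1cc(Cl)c[n+:7]([O-:8])c1.CC(C)[C:3]([OH:6])=[O:4]`? N7-O8 and H8-O6 form, and O8-H8 and O8-O4 break.

As drawn, from left to right, this step is an oxidation of a pyridine at nitrogen to its N-oxide by a peracid.

The drawing tells us more. O8 leaves the peroxy group of the acid and ends on the ring nitrogen N7, which carries a formal positive charge in the product, with a formal negative charge on O8. H8 moves from O8 to O6. O4-C3 rises to a double bond and C3-O6 drops to a single bond.

What a drawing cannot tell is the height of the saddle point on this path, and a sceptic asks what such a height is a height of. Which kind of energy is meant? Counted from which zero? At which level of theory?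

Those choices have to be fixed before a number can mean anything: unless something else is named, barriers are counted from the separated molecules and given in electronic energy, in the gas phase, at ωB97M-V/def2-TZVP//B3LYP-D3(BJ)/def2-SVP. With that convention in place, the calculation gives a barrier of 26.5 kcal/mol at ωB97M-V/def2-TZVP//B3LYP-D3(BJ)/def2-SVP in the gas phase, in electronic energy, above the separated molecules.

What does that number become once the nuclei have their zero-point motion? The step then has a barrier of 26.0 kcal/mol at ωB97M-V/def2-TZVP//B3LYP-D3(BJ)/def2-SVP in the gas phase, in electronic energy with zero-point energy, above the separated molecules.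

The thermal part has to be known next. The enthalpy of activation is the difference in heat content at constant pressure between the saddle point and the separated molecules. This step has a barrier of 26.1 kcal/mol at ωB97M-V/def2-TZVP//B3LYP-D3(BJ)/def2-SVP in the gas phase, in enthalpy, above the separated molecules.

Free energy comes next, and here one has to ask how the vibrations are treated and which standard state applies. With every mode harmonic, the calculation arrives at a barrier of 36.3 kcal/mol at ωB97M-V/def2-TZVP//B3LYP-D3(BJ)/def2-SVP in the gas phase, in free energy (harmonic, 1 atm), above the separated molecules. What of the low modes? Treated after Grimme, they bring a barrier of 38.4 kcal/mol at ωB97M-V/def2-TZVP//B3LYP-D3(BJ)/def2-SVP in the gas phase, in free energy (low modes after Grimme, 1 atm), above the separated molecules. Does the standard state matter as well? Two values stand for the other standard state: a barrier of 34.4 kcal/mol at ωB97M-V/def2-TZVP//B3LYP-D3(BJ)/def2-SVP in the gas phase, in free energy (harmonic, 1 M), above the separated molecules and a barrier of 36.5 kcal/mol at ωB97M-V/def2-TZVP//B3LYP-D3(BJ)/def2-SVP in the gas phase, in free energy (low modes after Grimme, 1 M), above the separated molecules.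

So far one level has carried every number. What do other levels give on unchanged structures? The calculation answers for all of them side by side: keeping the structures of the saddle point and of the minima on both sides as B3LYP-D3(BJ)/def2-SVP gave them, the barrier in electronic energy above the separated molecules in the gas phase is 15.8 kcal/mol at B3LYP-D3(BJ)/def2-SVP, 19.3 kcal/mol at PBE0-D3(BJ)/def2-SVP, 24.6 kcal/mol at ωB97X-D/def2-SVP, 26.3 kcal/mol at ωB97X-D/def2-TZVP and 26.5 kcal/mol at ωB97M-V/def2-TZVP.

How large is each departure from the level that produced the geometry? First, with B3LYP-D3(BJ)/def2-SVP as the reference, PBE0-D3(BJ)/def2-SVP//B3LYP-D3(BJ)/def2-SVP gives a barrier, counted from the separated molecules, that is 3.5 kcal/mol higher, in electronic energy in the gas phase. Next, with B3LYP-D3(BJ)/def2-SVP as the reference, ωB97X-D/def2-SVP//B3LYP-D3(BJ)/def2-SVP gives a barrier, counted from the separated molecules, that is 8.8 kcal/mol higher, in electronic energy in the gas phase. Then, with B3LYP-D3(BJ)/def2-SVP as the reference, ωB97X-D/def2-TZVP//B3LYP-D3(BJ)/def2-SVP gives a barrier, counted from the separated molecules, that is 10.5 kcal/mol higher, in electronic energy in the gas phase.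

Where does the step lead? The step has a reaction energy of -26.4 kcal/mol at B3LYP-D3(BJ)/def2-SVP in the gas phase, in electronic energy, between the minima at the two ends of the path. The path shows a reaction energy of -23.6 kcal/mol at ωB97M-V/def2-TZVP//B3LYP-D3(BJ)/def2-SVP in the gas phase, in electronic energy, between the minima at the two ends of the path.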